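What sits on the atoms that react in `C(/C(=O)O[C@@H]1[C@]2(C)C(=O)C=C[C@H]2[C@@H]([C@H]2CC(=O)[C:6](=[CH2:5])[C@@H]1[C@H]2OC(CC(C)(C)O)=O)C)(C)=C/C.C[CH:9]C>>C(C(=O)O[C@@H]1[C@@H]2[C@@H]([C@]3([C@@H](C=CC3=O)[C@@H]([C@H]1CC([C:6]2[CH2:5][CH:9](C)C)=O)C)C)OC(/C(=C\C)C)=O)C(O)(C)C`? C5 is a methylene carbon carrying two hydrogens and doubly bonded to C6. C6 bears a carbonyl carbon on one side and a ring carbon on the other, and that ring carbon's two other neighbours each carry an ester oxygen. C9, the radical carbon, bears two methyl groups and one hydrogen. The change drawn is an attack of a carbon radical on the methylene carbon of an alkene that bears a carbonyl group.

The drawn structures demand two changes: C5-C9 forms, and C5-C6 becomes a single bond, which leaves the unpaired electron on C6 in the product, beside the carbonyl group. How far apart do C5 and C9 stand at the transition state? How long is C5-C6 there? Any claim about the second question needs a yardstick. The substrate supplies one, with C5-C6 at 1.33 Å at the start of the path. For the two questions, the computation returns C5-C9 of length 2.48 Å at the saddle point, and beside it C5-C6 at 1.35 Å at the saddle. What becomes of those two distances in the product? They come out as C5-C9 at 1.55 Å at the product end of the path and C5-C6 at 1.49 Å at the product end of the path.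

What remains to be known is the energy: how high is the climb, and where does the step finish? For these numbers, the zero is the partners' complex, with gas-phase electronic energy. OrbMol v2 (a neural network potential) provided the structures and energies. The climb comes out as a 1.6 kcal/mol barrier. For the finish, the computation shows a -33.6 kcal/mol reaction energy between the minima at either end. The barrier is counted from one arrangement and conformer of the partners, and a lower one may exist. The potential was built to copy ωB97M-V in def2-TZVPD.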